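`CO[C@@:3]1(c2ccco2)[CH:5]=[CH:2][C:8]1=O`

The exam question asks which bonds change in the step below, how high its barrier stands, and where on the path its transition state lies.

C3 carries a methoxy group and a furan ring through its two bonds outside the reacting ring. C5 and C2 each carry one hydrogen and are doubly bonded to each other. C8 carries the carbonyl oxygen. The reactant has a four-membered ring. Its members are C3, C5, C2 and C8, and C3 is a stereocentre as drawn.

The step as drawn is `CO[C@@:3]1(c2ccco2)[CH:5]=[CH:2][C:8]1=O>>CO/[C:3](c1ccco1)=[CH:5]/[CH:2]=[C:8]=O`.

As drawn, from left to right, this step is an electrocyclic ring opening of a cyclobutenone to a vinylketene.

Reading the two sides against each other settles which bonds must change. C8-C3 breaks, and the four-membered ring is gone with it. C5-C3 rises to a double bond. C8-C2 rises to a double bond. C2-C5 drops to a single bond. The drawing leaves the methoxy group and the furan ring unchanged, both still on C3. On the right-hand side C8 stands between C2 and the oxygen as the central carbon of the ketene, and the drawing fixes the geometry of the new double bond at C3.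

From these structures one would expect a plain course. The forecaster reasoned that nothing else is made or broken, so the path should run as one stage through a single transition state. Cleavage and the shift of the double bonds should then occur together.

The height of the barrier was expected to depend on the groups at the ends of the breaking bond. The forecaster reasoned that the methoxy group on C3 should feed its lone pair into the opening system. The furyl group should delocalize the developing pi system at C3. The forecaster expected the carbonyl oxygen on C8 to accommodate the growing ketene character well. These groups should bring the barrier below that of a bare cyclobutenone, but the forecaster argued that a bond must still be broken at a real cost.

The position of the transition state was expected to depend on the overall energy. The forecaster judged the open product to lie near the reactant in energy, so the transition state should be central. C8-C3 should be stretched but unsevered there, with the new double bonds partly formed.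

Now to the calculation: unless something else is named, an energy here is an electronic energy at B3LYP-D3(BJ)/def2-SVP in the gas phase, and a barrier is counted from the minimum at the reactant end of the path. The bond orders are of Wiberg's kind, in the IAO basis.

The breaking bond C8-C3 is the one to look at along the path. 1% into the stretch of the path in which the bonds change, the electronic energy at B3LYP-D3(BJ)/def2-SVP in the gas phase stands at 3.1 kcal/mol above the minimum at the reactant end of the path; C8-C3 is 1.67 Å long (bond order 0.79).

How far along the path does this bond reach its midpoint? C8-C3 is half changed at 59% of the stretch of the path in which the bonds change.

And where does the saddle point stand? The transition state lies at 66% of that stretch. On its position, the blind forecast that the transition state would be central does not hold: judged by how far the bond changes have come, the transition state is late.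

How high is the saddle point? The climb comes out as a barrier of 20.3 kcal/mol in electronic energy above the minimum at the reactant end of the path at B3LYP-D3(BJ)/def2-SVP in the gas phase. Beside it stands a barrier of 25.6 kcal/mol in electronic energy above the minimum at the reactant end of the path at ωB97M-V/def2-TZVP//B3LYP-D3(BJ)/def2-SVP in the gas phase. For the height, the blind forecast of 26.0 kcal/mol for the barrier in electronic energy above the minimum at the reactant end of the path at B3LYP-D3(BJ)/def2-SVP in the gas phase was 5.7 kcal/mol too high.

What of the shape of the path as a whole? The blind forecast that the path would run in one stage holds: the path has a single stage.

Past the saddle point, C8-C3 is again the bond to read. 97% into the stretch of the path in which the bonds change, the electronic energy at B3LYP-D3(BJ)/def2-SVP in the gas phase stands at 10.6 kcal/mol above the minimum at the reactant end of the path; C8-C3 is 2.45 Å long (bond order 0.10).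

At 97% of that stretch the path is not yet at its end: the energy there lies 24.4 kcal/mol above the minimum at the product end of the path. The calculation closes with a -13.8 kcal/mol reaction energy in electronic energy between the minima at the two ends of the path at B3LYP-D3(BJ)/def2-SVP in the gas phase. At this level the open product lies lower than the forecaster expected in placing it near the reactant in energy. B3LYP-D3(BJ)/def2-SVP puts this step's reaction energy too low: on the same geometries ωB97M-V/def2-TZVP gives -6.7 kcal/mol.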